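One group is exchanged between the two alkynes, and nothing else: `C#CC(C)(C)c1ccc(C#N)cc1` carries a 4-cyanophenyl group where `C#CC(C)(C)OC(=O)OC` carries a methoxycarbonyloxy group. Each alkyne meets the carbene `Cl[C]Cl`, and the two reactions are drawn as `[Cl:2][C:5][Cl:9].CC(C)(c1ccc(C#N)cc1)[C:8]#[CH:4]>>CC(C)(c1ccc(C#N)cc1)[C:8]1=[CH:4][C:5]1([Cl:2])[Cl:9]` and `[Cl:2][C:5][Cl:9].COC(=O)OC(C)(C)[C:8]#[CH:4]>>COC(=O)OC(C)(C)[C:8]1=[CH:4][C:5]1([Cl:2])[Cl:9]`. Two bonds form, C5-C4 and C5-C8. Each product carries a three-membered ring.

Where exactly is the change? C4 and C8 are the two ends of the triple bond, and C4 bears the hydrogen. C8 is bonded to a carbon with two methyl groups, and the varied group stands on that carbon. So the change sits on an atom next to C8, on none of the reacting atoms themselves.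

A careful reader wants several things settled here. What does an exchange at that position do to the barrier? What happens at C5-C8, the new bond at the carbon beside the group? What happens at C5-C4, one atom further along the chain? Does charge at a reacting atom differ between the members? And where does each step end?

The barrier needs a stated basis. Here the level is ωB97M-V/def2-TZVP//B3LYP-D3(BJ)/def2-SVP in the gas phase, energies are told in electronic energy and a barrier is measured from the separated molecules, save where something else is named. On that basis, going from the methoxycarbonyloxy member to the 4-cyanophenyl member lowers the barrier in electronic energy above the separated molecules at ωB97M-V/def2-TZVP//B3LYP-D3(BJ)/def2-SVP in the gas phase by 1.2 kcal/mol, from 3.0 kcal/mol to 1.8 kcal/mol.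

One energy difference says nothing yet about the structures, so each transition state has to be inspected. By bond order is meant the Wiberg bond order in the IAO basis, by charge the IAO charge, at B3LYP-D3(BJ)/def2-SVP. Where on the path do these saddle points stand? In the calculation, the transition state is early in both members.

The group stands beside C8, and C5-C8 is the bond to examine, with C5-C4 then beside it. In the optimised structures, C5-C4 at the transition state of the 4-cyanophenyl member, 2.61 Å, is longer than C5-C8, 2.16 Å. For the other member, C5-C8 at the transition state of the methoxycarbonyloxy member, 2.18 Å, is shorter than C5-C4, 2.61 Å. Do these distances separate the two members, and do the charges on C5 and C8? Set side by side, the two members are about the same in the C5-C4 distance, the C5-C8 distance, the charge on C5 and the charge on C8, all at the transition state.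

That leaves the terminal carbon, which still has to be checked. At C4, the charge on C4 at the transition state of the methoxycarbonyloxy member, -0.16 e, is more positive than that at the transition state of the 4-cyanophenyl member, -0.20 e.

Where does each path finish, once the ring has closed? For the two products, the reaction energy in electronic energy between the separate, relaxed molecules of the two sides at ωB97M-V/def2-TZVP//B3LYP-D3(BJ)/def2-SVP in the gas phase for the methoxycarbonyloxy member, -69.2 kcal/mol, is lower than that for the 4-cyanophenyl member, -68.0 kcal/mol.

One question remains for a sceptic: what do the two barriers look like at the level of the geometries? The calculation has an answer for that as well: the barrier in electronic energy above the separated molecules at B3LYP-D3(BJ)/def2-SVP in the gas phase for the 4-cyanophenyl member, -3.6 kcal/mol, is lower than that for the methoxycarbonyloxy member, -1.9 kcal/mol.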